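Look at the drawing: `C[N+:5](=[CH2:4])[N-:8]C(=O)C(F)(F)F.N#CC[C:2]#[CH:9]>>C[N:5]1[CH2:4][C:2](CC#N)=[CH:9][N:8]1C(=O)C(F)(F)F`. Which groups sit on the reacting atoms? C4 is a methylene end, doubly bonded to N5, and N5 bears a methyl group and the positive charge. N8 bears the negative charge and a trifluoroacetyl group. On the other partner, C9 carries one hydrogen and C2 a cyanomethyl group. The step drawn here, read from left to right, is a 1,3-dipolar cycloaddition of an azomethine imine to an alkyne. Two bonds form, C4-C2 and N8-C9. C4-N5 drops to a single bond and C2-C9 ends as a double bond. The product holds a five-membered ring.

What should the step cost? The forecaster reasoned that the trifluoroacetyl group would lower the dipole's highest occupied orbital and slow the reaction. It reasoned that the cyanomethyl group should barely polarize the triple bond. The forecaster argued that bending the linear triple bond would cost energy. It concluded that these effects should fix the height of the barrier. And what should the step release? The forecaster reasoned that two pi bonds would be traded for two sigma bonds, and that the formal charges would vanish. It expected a negative reaction energy from that exchange.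

Now, how high is the climb? Unless the sentence names something else, read every energy as electronic energy at ωB97M-V/def2-TZVP on geometries from B3LYP-D3(BJ)/def2-SVP in the gas phase and every barrier as measured from the separated molecules. The calculation finds an 11.5 kcal/mol barrier at ωB97M-V/def2-TZVP//B3LYP-D3(BJ)/def2-SVP in the gas phase, in electronic energy, above the separated molecules. As for the height of this climb, the blind forecast of 16.0 kcal/mol for the barrier in electronic energy above the separated molecules at ωB97M-V/def2-TZVP//B3LYP-D3(BJ)/def2-SVP in the gas phase came out 4.5 kcal/mol too high.

Which number do you quote, though? Move on one term and you reach a 12.5 kcal/mol barrier at ωB97M-V/def2-TZVP//B3LYP-D3(BJ)/def2-SVP in the gas phase, in electronic energy with zero-point energy, above the separated molecules. Next in line stands a 12.1 kcal/mol barrier at ωB97M-V/def2-TZVP//B3LYP-D3(BJ)/def2-SVP in the gas phase, in enthalpy, above the separated molecules. The free energy brings a 25.3 kcal/mol barrier at ωB97M-V/def2-TZVP//B3LYP-D3(BJ)/def2-SVP in the gas phase, in free energy (harmonic, 1 atm), above the separated molecules. Treat the low modes separately and you have a 26.1 kcal/mol barrier at ωB97M-V/def2-TZVP//B3LYP-D3(BJ)/def2-SVP in the gas phase, in free energy (low modes after Grimme, 1 atm), above the separated molecules.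

The standard state of a free energy for dissolved molecules is the fixed concentration, stated as a molarity, at which each species is counted. Switch to it and you find a 23.4 kcal/mol barrier at ωB97M-V/def2-TZVP//B3LYP-D3(BJ)/def2-SVP in the gas phase, in free energy (harmonic, 1 M), above the separated molecules. The low-mode treatment then gives a 24.2 kcal/mol barrier at ωB97M-V/def2-TZVP//B3LYP-D3(BJ)/def2-SVP in the gas phase, in free energy (low modes after Grimme, 1 M), above the separated molecules.

What if you keep the structures and change the method? Keeping the structures of the saddle point and of the minima on both sides as B3LYP-D3(BJ)/def2-SVP gave them, the barrier in electronic energy above the separated molecules in the gas phase is 5.4 kcal/mol at B3LYP-D3(BJ)/def2-SVP, 10.3 kcal/mol at M06-2X/6-311+G(d,p), 4.5 kcal/mol at PBE0-D3(BJ)/def2-SVP, 8.2 kcal/mol at PBE0-D3(BJ)/def2-TZVP and 11.5 kcal/mol at ωB97M-V/def2-TZVP. How far does each sit from the level of the geometry? Take one functional: with B3LYP-D3(BJ)/def2-SVP as the reference, M06-2X/6-311+G(d,p)//B3LYP-D3(BJ)/def2-SVP gives a barrier, counted from the separated molecules, that is 4.9 kcal/mol higher, in electronic energy in the gas phase. Then comes a second: with B3LYP-D3(BJ)/def2-SVP as the reference, PBE0-D3(BJ)/def2-SVP//B3LYP-D3(BJ)/def2-SVP moves the barrier, counted from the separated molecules, by no more than 0.9 kcal/mol, in electronic energy in the gas phase: the two values count as about the same. Give that functional its other basis: with B3LYP-D3(BJ)/def2-SVP as the reference, PBE0-D3(BJ)/def2-TZVP//B3LYP-D3(BJ)/def2-SVP gives a barrier, counted from the separated molecules, that is 2.8 kcal/mol higher, in electronic energy in the gas phase.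

Where does the step lead? The path ends with a reaction energy of -55.2 kcal/mol at ωB97M-V/def2-TZVP//B3LYP-D3(BJ)/def2-SVP in the gas phase, in electronic energy, between the minima at the two ends of the path. The geometry's own level gives a reaction energy of -55.2 kcal/mol at B3LYP-D3(BJ)/def2-SVP in the gas phase, in electronic energy, between the minima at the two ends of the path. The step also has a reaction energy of -60.2 kcal/mol at ωB97M-V/def2-TZVP//B3LYP-D3(BJ)/def2-SVP in the gas phase, in electronic energy, between the separate, relaxed molecules of the two sides. The blind forecast of -45.0 kcal/mol for the reaction energy in electronic energy between the separate, relaxed molecules of the two sides at ωB97M-V/def2-TZVP//B3LYP-D3(BJ)/def2-SVP in the gas phase came out 15.2 kcal/mol too high.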